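Which groups sit on or next to the reacting atoms in `O=[S@@:5]1[CH2:1][CH:8]=[CH:9][C@@H:4](C(F)F)[O:7]1>>O=[S:5]=[O:7].FC(F)/[CH:4]=[CH:9]\[CH:8]=[CH2:1]`? C4 bears a difluoromethyl group and one hydrogen, and it is bonded to O7 and C9. S5 bears a doubly bonded oxygen, and it is bonded to O7 and C1. C1 is a methylene group, bonded to C8. C8 and C9 each bear one hydrogen and are joined by a double bond.

As drawn, from left to right, this step is a retro-hetero-Diels-Alder loss of sulfur dioxide from a sultine to a diene.

What is the molecule on the left? It is a single ring of six atoms, with stereocentres drawn at S5 and C4.

What stands on the right? There are two separate molecules: sulfur dioxide, made up of S5, O7 and the oxygen that S5 already bore, and an open chain of C1, C8, C9 and C4, with the difluoromethyl group on C4.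

Which bonds are gone? C1-S5 and C4-O7 break, two bonds in all.

Which bonds are new on the product side? C1-C8 rises to a double bond, and C9-C4 rises to a double bond. O7-S5 rises to a double bond as well. C8-C9 drops to a single bond.

How is the chain drawn? The difluoromethyl group and C8 lie cis across C9-C4.

The geometries come from B3LYP-D3(BJ)/def2-SVP and stay the same at both levels; the energies are electronic, in the gas phase; each reaction energy is taken between the separate, relaxed molecules of the two sides.

For this step the calculation gives a reaction energy of 13.1 kcal/mol at M06-2X/def2-TZVP and of 10.6 kcal/mol at ωB97M-V/def2-TZVP, a shift of -2.5 kcal/mol.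

For this class (326 counted steps), the median shift is -2.0 kcal/mol, with eight of ten between -2.5 kcal/mol and -1.1 kcal/mol; among those counted, this step lies at the lower end of that span.

For a further step in this class, its reaction energy at M06-2X/def2-TZVP less 2.0 kcal/mol stands for the one at ωB97M-V/def2-TZVP, usually to within 0.9 kcal/mol, as far as that span reaches from the median; that margin is on the change of level alone.

Applied to this step, the rule turns 13.1 kcal/mol into 11.1 kcal/mol (less 2.0 kcal/mol); at ωB97M-V/def2-TZVP the calculation gives 10.6 kcal/mol, 0.5 kcal/mol away, inside the margin.

How often such an estimate holds was counted on some computed cases of the class; for further cases it may hold less often.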